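What sits on the reacting atoms? In `CCO[C:1]([CH2:5][CH2:8][CH:3]=[CH2:7])=[CH2:4]` an ethoxy group stands on C1, which also carries the methylene end C4 by a double bond and the methylene C5 by a single bond. C5 is linked through C8 to C3, and C3 bears the terminal methylene C7. Six carbon atoms make up the reacting chain.

Which bonds must change? C7-C4 forms and C8-C5 breaks. C5-C1 rises to a double bond, and C1-C4 drops to a single bond. C3-C8 rises to a double bond, and C7-C3 drops to a single bond. At the transition state the reacting atoms form a ring of six atoms, in the boat shape. The product `C=CCCC(=C)OCC` is drawn as the same compound as the reactant.

What would one expect for the reaction energy? The forecaster reasoned that both sides are one compound and that the product could settle into the same conformer of lowest energy. It reasoned that the two sides should therefore lie level.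

What would one expect for the barrier? The forecaster pictured the two three-carbon fragments of the boat as eclipsed, and it thought that C1 and C3 would come near enough to repel. It expected the boat to cost more than a chair would. The forecaster argued that the ethoxy group on C1 should feed electron density toward the changing bonds, and it expected this to take something off the barrier of the bare hydrocarbon. The forecaster judged that the penalty of the boat would weigh against this help.

How are the energies counted? By this convention: what follows is electronic energy at ωB97M-V/def2-TZVP on geometries from B3LYP-D3(BJ)/def2-SVP in the gas phase wherever nothing else is named, with each barrier counted from the reactant at its lowest located minimum.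

How high is the saddle point? The computed step has a 46.7 kcal/mol barrier in electronic energy above the reactant at its lowest located minimum at ωB97M-V/def2-TZVP//B3LYP-D3(BJ)/def2-SVP in the gas phase. The blind forecast of 38.0 kcal/mol for the barrier in electronic energy above the reactant at its lowest located minimum at ωB97M-V/def2-TZVP//B3LYP-D3(BJ)/def2-SVP in the gas phase came out 8.7 kcal/mol too low.

Where does the product end up? On the balance of the two sides, the blind forecast of 0.0 kcal/mol for the reaction energy in electronic energy between the separate, relaxed molecules of the two sides at ωB97M-V/def2-TZVP//B3LYP-D3(BJ)/def2-SVP in the gas phase came out exactly right, which counts as a hit.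

Does the starting point of the count matter? Following the path back from the saddle point leads to a minimum of its own, and from there the calculation finds a 42.1 kcal/mol barrier in electronic energy above the minimum at the reactant end of the path at ωB97M-V/def2-TZVP//B3LYP-D3(BJ)/def2-SVP in the gas phase.

What do other levels give on the same geometries? Set side by side, on the geometries optimised at B3LYP-D3(BJ)/def2-SVP, the saddle point's and those of the minima on both sides, the barrier in electronic energy above the reactant at its lowest located minimum in the gas phase comes to 40.9 kcal/mol at B3LYP-D3(BJ)/def2-SVP, 40.2 kcal/mol at B3LYP-D3(BJ)/def2-TZVP, 44.5 kcal/mol at M06-2X/6-311+G(d,p), 47.7 kcal/mol at ωB97X-D/def2-SVP and 46.7 kcal/mol at ωB97M-V/def2-TZVP. Against the geometry's own level, going from B3LYP-D3(BJ)/def2-SVP to B3LYP-D3(BJ)/def2-TZVP//B3LYP-D3(BJ)/def2-SVP, in electronic energy in the gas phase, moves the barrier, counted from the reactant at its lowest located minimum, by 0.7 kcal/mol, which counts as about the same. For the next functional, going from B3LYP-D3(BJ)/def2-SVP to M06-2X/6-311+G(d,p)//B3LYP-D3(BJ)/def2-SVP, in electronic energy in the gas phase, raises the barrier, counted from the reactant at its lowest located minimum, by 3.6 kcal/mol. Then, going from B3LYP-D3(BJ)/def2-SVP to ωB97X-D/def2-SVP//B3LYP-D3(BJ)/def2-SVP, in electronic energy in the gas phase, raises the barrier, counted from the reactant at its lowest located minimum, by 6.8 kcal/mol.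

What does a surrounding medium do? For acetonitrile, going from the gas phase to the SMD (solvation model based on density) continuum model of acetonitrile at B3LYP-D3(BJ)/def2-SVP, in electronic energy, moves the barrier, counted from the reactant at its lowest located minimum, by 0.4 kcal/mol, which counts as about the same. For toluene, going from the gas phase to the SMD (solvation model based on density) continuum model of toluene at B3LYP-D3(BJ)/def2-SVP, in electronic energy, moves the barrier, counted from the reactant at its lowest located minimum, by 0.0 kcal/mol, which counts as about the same.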